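`Clc1ccc([C:3]#[N+:6][S-:8])cc1.C[C:9]#[CH:4]>>C[c:9]1[c:3](-c2ccc(Cl)cc2)[n:6][s:8][cH:4]1`

`Clc1ccc([C:3]#[N+:6][S-:8])cc1.c1csc([C:9]#[CH:4])c1>>Clc1ccc(-[c:3]2[n:6][s:8][cH:4][c:9]2-c2cccs2)cc1`

The two reactions drawn here belong to one class: read from left to right, each is a 1,3-dipolar cycloaddition of a nitrile sulfide to an alkyne.

The single change between the two structures is the group on C9: a methyl group in the methyl member, a 2-thienyl group in the 2-thienyl member. That 2-thienyl group is a thiophene ring attached through the carbon beside its sulfur atom. The alkyne of the methyl member is propyne, and the alkyne of the 2-thienyl member is the ethynyl derivative of thiophene; in each, C9 is triply bonded to C4, and C4 carries a hydrogen atom. The other reactant is the same nitrile sulfide in both members: a para-chlorophenyl ring on C3, C3 triply bonded to N6, and N6 bonded to S8, with a positive formal charge on N6 and a negative one on S8. Two bonds form, C3-C9 and S8-C4, and no bond breaks as drawn. C3-N6 and C9-C4, triple bonds in the reactants, are ring bonds of the product. The varied group stands directly on C9, an atom that takes part in a new bond, and C9 is next to C4, the carbon of the other new bond. Each product is an isothiazole, a ring of five atoms in which sulfur and nitrogen are bonded to each other. Its ring atoms, in order, are C3, N6, S8, C4 and C9, with the para-chlorophenyl ring on C3, the varied group on C9 and the hydrogen atom on C4.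

Two barriers that lie 1.0 kcal/mol or less apart count as too close to call; the level B3LYP-D3(BJ)/def2-SVP and the gas phase hold for every barrier here; each structure is optimised at B3LYP-D3(BJ)/def2-SVP, and the harmonic frequencies are computed on it at the same level; for either member a barrier is the height above the separated molecules; the zero-point-corrected energy is the electronic energy plus the zero-point energy of the harmonic vibrations.

The methyl member's barrier stands at 9.9 kcal/mol and the 2-thienyl member's at 5.6 kcal/mol in electronic energy; the gap is 4.3 kcal/mol, and the lower barrier is the 2-thienyl member's.

For the methyl member the barrier in the zero-point-corrected energy is 10.7 kcal/mol, for the 2-thienyl member it is 6.0 kcal/mol; between the two lies a gap of 4.7 kcal/mol, the 2-thienyl member being the lower.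

The methyl member's barrier moves by +0.8 kcal/mol from electronic energy to the zero-point-corrected energy, the 2-thienyl member's by +0.4 kcal/mol; the 2-thienyl member's barrier less the methyl member's makes a gap of -4.3 kcal/mol before the change and of -4.7 kcal/mol after, a move of 0.4 kcal/mol.

For the 312 pairs counted in this class, which 247 reactions make up, a single barrier moves by a median of 0.4 kcal/mol, the gap of a pair by a median of 0.1 kcal/mol, signs left aside; eight of ten gaps keep within 0.3 kcal/mol; the order that is called in electronic energy, in 99 pairs, stands in the zero-point-corrected energy in 96, is turned round in none and is too close to call in 3; the count holds this pair too.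

Should a further pair of this class come up, the gap in electronic energy carries over to the zero-point-corrected energy as it is, within 0.3 kcal/mol in eight cases of ten; a single barrier is another matter: its median move, 0.4 kcal/mol, is at least twice the gap's, 0.1 kcal/mol; how true the harmonic treatment is lies outside these numbers.

This pair's gap moves by 0.4 kcal/mol, beyond the 0.3 kcal/mol that eight of ten keep; and the order stands: the lower barrier is the 2-thienyl member's in electronic energy and in the zero-point-corrected energy.

How often such an estimate holds was counted on some computed cases of the class; for further cases it may hold less often.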